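I start with what is drawn. In `F[C:2]([CH:5]=[CH2:9])=[CH2:8]` the fluorine sits on C2, and C2 is bonded to C8 and C5. C9 is bonded to C5. So C8 and C9 are the two methylene ends. In `CC[CH:3]=[S:4]` an ethyl group sits on C3, and C3 carries a double bond to S4. No other group stands on C3, apart from its hydrogen. Now I write out the whole step: `F[C:2]([CH:5]=[CH2:9])=[CH2:8].CC[CH:3]=[S:4]>>CC[C@@H:3]1[CH2:8][C:2](F)=[CH:5][CH2:9][S:4]1`.

As drawn, from left to right, this step is a hetero-Diels-Alder reaction of a diene with a thiocarbonyl compound.

I commit to the bond changes next. C8-C3 forms. C9-S4 forms. C8-C2 drops to a single bond. C5-C9 drops to a single bond. C3-S4 drops to a single bond. C2-C5 rises to a double bond. The drawn product has a six-membered ring of S4, C3, C8, C2, C5 and C9. The fluorine stays on C2 and the ethyl group stays on C3.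

Now I move to the saddle point. In the calculation the reacting atoms form a ring of six atoms there, and the shape is exo. That saddle point and the minima on both sides were optimised at B3LYP-D3(BJ)/def2-SVP. Each other level is a single point on those same structures.

I have three questions. How high is the barrier where the geometry was found? What do the other levels give on the same structures? How far does each of those barriers lie from the first?

Now I need energies. Unless something else is named, an energy here is an electronic energy at B3LYP-D3(BJ)/def2-SVP in the gas phase and a barrier is counted from the separated molecules. I begin where the geometry was found. The calculation gives a barrier of 4.7 kcal/mol above the separated molecules, in electronic energy at B3LYP-D3(BJ)/def2-SVP in the gas phase. I keep the structures and change the level. On them the step carries a barrier of 13.3 kcal/mol above the separated molecules, in electronic energy at B3LYP/6-31G(d)//B3LYP-D3(BJ)/def2-SVP in the gas phase. I keep the structures once again. For the third level I write down a barrier of 8.7 kcal/mol above the separated molecules, in electronic energy at M06-2X/6-311+G(d,p)//B3LYP-D3(BJ)/def2-SVP in the gas phase.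

Now the two ends of the path. What does each level give for the whole step? I take the levels in the same order. I start with a reaction energy of -42.2 kcal/mol between the separate, relaxed molecules of the two sides, in electronic energy at B3LYP-D3(BJ)/def2-SVP in the gas phase. Next I note a reaction energy of -33.6 kcal/mol between the separate, relaxed molecules of the two sides, in electronic energy at B3LYP/6-31G(d)//B3LYP-D3(BJ)/def2-SVP in the gas phase. The third entry is a reaction energy of -43.6 kcal/mol between the separate, relaxed molecules of the two sides, in electronic energy at M06-2X/6-311+G(d,p)//B3LYP-D3(BJ)/def2-SVP in the gas phase.

I return to the barriers and answer my third question, one level at a time. With B3LYP-D3(BJ)/def2-SVP as the reference, B3LYP/6-31G(d)//B3LYP-D3(BJ)/def2-SVP gives a barrier, counted from the separated molecules, that is 8.6 kcal/mol higher, in electronic energy in the gas phase. I take the remaining level the same way. With B3LYP-D3(BJ)/def2-SVP as the reference, M06-2X/6-311+G(d,p)//B3LYP-D3(BJ)/def2-SVP gives a barrier, counted from the separated molecules, that is 4.0 kcal/mol higher, in electronic energy in the gas phase.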